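Note to self, start from the drawing: `CO[C:3]([CH:9]=[CH2:2])=[CH2:8].CCOC(=O)[C:1]#[C:6]C(F)(F)F>>CCOC(=O)[C:1]1=[C:6](C(F)(F)F)[CH2:2][CH:9]=[C:3](OC)[CH2:8]1`. On the left partner, C3 carries the methoxy group and is bonded to the methylene end C8 and to C9, and C9 is double-bonded to the other methylene end, C2. On the alkyne, C1 carries the ethyl ester group and C6 carries the trifluoromethyl group. Reading across to the right side, C2-C6 and C8-C1 are the two new bonds, so C2 ends up bonded to the carbon bearing the trifluoromethyl group, and C8, the methylene next to the methoxy carbon, to the carbon bearing the ester group. C9-C3 rises to a double bond, and C2-C9 and C3-C8 each drop to a single bond. C6-C1, a triple bond on the left, is drawn double on the right, inside a six-membered ring.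

As drawn, from left to right, this step is a Diels-Alder reaction with an alkyne as the dienophile. Turning an acyl group about its bond to the alkyne carbon can give more than one saddle point, and only one of them is given here, so its barrier is not shown to be the lowest; in a check of twelve reactions of ester and ketone alkynes (b3lyp-d3bj with def2-svp, three starts each, one group turned) two or three were found, the next about as high as the lowest on ten.

Now the calculation itself. The saddle point and the minima on both sides were optimised at B3LYP-D3(BJ)/def2-SVP in gas phase, and at that saddle point the reacting atoms form a ring of six atoms. Every other level in these notes is a single point on those geometries. What do I want to pin down? How high is this saddle point at each level, how far does each barrier differ from the one at the level of the structures, and what does each level give for the whole step?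

Convention for everything below: unless something else is named, an energy here is an electronic energy at B3LYP-D3(BJ)/def2-SVP in the gas phase and a barrier is counted from the separated molecules. Starting with the level that supplied the structures, the calculation gives a barrier that comes to 7.4 kcal/mol above the separated molecules, in electronic energy at B3LYP-D3(BJ)/def2-SVP in the gas phase. For the whole step, left side to right side, the entry is a reaction energy of -74.6 kcal/mol between the separate, relaxed molecules of the two sides, in electronic energy at B3LYP-D3(BJ)/def2-SVP in the gas phase.

Now only the basis set is swapped, and on those geometries the calculation yields a barrier that comes to 11.1 kcal/mol above the separated molecules, in electronic energy at B3LYP-D3(BJ)/def2-TZVP//B3LYP-D3(BJ)/def2-SVP in the gas phase. For the whole step it yields a reaction energy of -65.3 kcal/mol between the separate, relaxed molecules of the two sides, in electronic energy at B3LYP-D3(BJ)/def2-TZVP//B3LYP-D3(BJ)/def2-SVP in the gas phase. How far is that barrier from the reference? With B3LYP-D3(BJ)/def2-SVP as the reference, B3LYP-D3(BJ)/def2-TZVP//B3LYP-D3(BJ)/def2-SVP gives a barrier, counted from the separated molecules, that is 3.7 kcal/mol higher, in electronic energy in the gas phase.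

Another name and another basis set come next, and on those geometries the calculation has a barrier that comes to 11.8 kcal/mol above the separated molecules, in electronic energy at M06-2X/6-311+G(d,p)//B3LYP-D3(BJ)/def2-SVP in the gas phase. On the whole step it has a reaction energy of -73.2 kcal/mol between the separate, relaxed molecules of the two sides, in electronic energy at M06-2X/6-311+G(d,p)//B3LYP-D3(BJ)/def2-SVP in the gas phase. And the distance from the reference? With B3LYP-D3(BJ)/def2-SVP as the reference, M06-2X/6-311+G(d,p)//B3LYP-D3(BJ)/def2-SVP gives a barrier, counted from the separated molecules, that is 4.4 kcal/mol higher, in electronic energy in the gas phase.

The remaining level keeps that basis set and changes the name once again. On the same geometries the calculation comes out with a barrier that comes to 13.5 kcal/mol above the separated molecules, in electronic energy at ωB97X-D/6-311+G(d,p)//B3LYP-D3(BJ)/def2-SVP in the gas phase. Across the whole step it comes out with a reaction energy of -73.9 kcal/mol between the separate, relaxed molecules of the two sides, in electronic energy at ωB97X-D/6-311+G(d,p)//B3LYP-D3(BJ)/def2-SVP in the gas phase. Same question about the reference one more time. With B3LYP-D3(BJ)/def2-SVP as the reference, ωB97X-D/6-311+G(d,p)//B3LYP-D3(BJ)/def2-SVP gives a barrier, counted from the separated molecules, that is 6.1 kcal/mol higher, in electronic energy in the gas phase.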